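`CC(=O)OC[C:5]1=[CH:6][CH:8]=[CH:7][C@:4]1(C)[CH:3]=O`

In the reactant, C4 carries a methyl group and a formyl group, and the formyl carbon is C3. Next door in the ring stands C5, which bears a methylene group tied to the oxygen of an acetate ester. C7 is the other ring neighbour of C4, and C6, C8 and C7 each carry one hydrogen. The ring itself has five carbons. The reaction as drawn is `CC(=O)OC[C:5]1=[CH:6][CH:8]=[CH:7][C@:4]1(C)[CH:3]=O>>CC(=O)OC[C@@:5]1([CH:3]=O)[CH:6]=[CH:8][CH:7]=[C:4]1C`. As drawn, from left to right, this step is a [1,5]-sigmatropic shift of an acyl group around a cyclopentadiene ring.

Comparing the two sides, the formyl group has moved from C4 to C5 and taken its oxygen and its hydrogen along. The methyl group stays on C4, and the ester side chain stays on C5. C4 and C5 are joined by a single bond on both sides. C3-C5 forms and C3-C4 breaks. Around the ring, C4-C7 rises to a double bond and C6-C8 rises to a double bond, while C5-C6 drops to a single bond and C8-C7 drops to a single bond. C4 starts with four carbon neighbours and ends with three; C5 starts with three and ends with four. On the drawing, the stereocentre of the reactant is C4 and the stereocentre of the product is C5.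

Two conventions come in here. By bond order is meant the Wiberg bond order in the IAO basis. Unless something else is named, an energy here is an electronic energy at B3LYP-D3(BJ)/def2-SVP in the gas phase, and a barrier is counted from the minimum at the reactant end of the path.

Where does the transition state lie on the way from C4 to C5? The transition state comes at 45% of the stretch of the path in which the bonds change. At C3, the carbon passing from one ring atom to the next, at 45% of the stretch of the path in which the bonds change the electronic energy at B3LYP-D3(BJ)/def2-SVP in the gas phase is 20.0 kcal/mol above the minimum at the reactant end of the path, with C3-C5 at 1.95 Å (bond order 0.39), C3-C4 at 1.94 Å (0.40).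

How high is that pass for the formyl group? The step carries a barrier in electronic energy above the minimum at the reactant end of the path at B3LYP-D3(BJ)/def2-SVP in the gas phase that comes to 20.0 kcal/mol. Beside it stands a barrier in electronic energy above the minimum at the reactant end of the path at ωB97M-V/def2-TZVP//B3LYP-D3(BJ)/def2-SVP in the gas phase that comes to 23.1 kcal/mol.

How far have the bond changes come at that point? Judged by how far the bond changes have come at the transition state, 49% on average (under 40% early, over 60% late), the transition state is central; the per cent of the stretch says where it lies on the way, which is another measure. Along the path the bonds change in one stage.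

Next on the path, the bonds to look at are again C3-C5 and C3-C4: at 100% of the stretch of the path in which the bonds change the electronic energy at B3LYP-D3(BJ)/def2-SVP in the gas phase is 1.4 kcal/mol above the minimum at the reactant end of the path, with C3-C5 at 1.57 Å (bond order 0.88), C3-C4 at 2.32 Å (0.05). The point at 100% of that stretch is not the path's end: its energy stands 3.8 kcal/mol above the minimum at the product end of the path. The calculation finds a -2.4 kcal/mol reaction energy in electronic energy between the minima at the two ends of the path at B3LYP-D3(BJ)/def2-SVP in the gas phase.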